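Reading the groups off `C[NH:3][C:6]1=CC1.O=[C:8]=[O:5]>>C[NH:3][C:8](=O)[O:5][C:6]1=CC1`: N3 carries a methyl group and one hydrogen, and its third bond goes to C6. C6 is a carbon of a cyclopropene ring and bears no hydrogen. It has a double bond to the neighbouring ring carbon, which carries one hydrogen, and a single bond to the ring's methylene carbon. So the nitrogen stands directly on an alkene carbon of a three-membered ring. The other molecule is carbon dioxide: C8 sits between two oxygens, with a double bond to each. O5 is the labelled oxygen, and its partner on C8 has no label. C8 has no other substituent, and O5 is bonded to C8 alone. The steps of its class are taken from two public data sets and computed anew: those in which the same pattern of bonds between the same elements forms, breaks and changes in order.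

Four bonds change in this one step. C8-N3 forms, joining the amine nitrogen to the carbon of carbon dioxide. C6-O5 forms, joining the labelled oxygen to the ring carbon. N3-C6 breaks, which takes the nitrogen off the ring. C8-O5 drops to a single bond. The unlabelled oxygen keeps its double bond to C8, and the methyl group and the hydrogen on N3 stay where they are. The cyclopropene ring also stays whole, with its double bond in the same place. The product is a carbamate: N3 now bears C8 where it bore C6, C8 bears nitrogen and two oxygens, and C6 bears O5 as its substituent. At the saddle point, N3, C6, O5 and C8 form a ring of four atoms.

Barriers from the separated molecules, in electronic energy, in the gas phase, on geometries optimised at B3LYP-D3(BJ)/def2-SVP. -4.3 kcal/mol: by so much this step's barrier moves from B3LYP/def2-SVP, 61.7 kcal/mol, to B3LYP-D3(BJ)/def2-SVP, 57.4 kcal/mol. Its class, 121 steps computed alike, has a median of -5.4 kcal/mol for that change, with eight of ten from -7.3 kcal/mol to -4.1 kcal/mol: this step lies inside that span. Add the class's median to a barrier at B3LYP/def2-SVP: in eight of ten or more of these steps the sum lay within 1.9 kcal/mol of the barrier at B3LYP-D3(BJ)/def2-SVP; on a next step of the class allow for as much. This step's own sum, 56.3 kcal/mol, misses its barrier at B3LYP-D3(BJ)/def2-SVP by 1.1 kcal/mol: within the allowance; with nothing added the two barriers lie 4.3 kcal/mol apart; this step is itself among the 121 steps counted.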